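The bonds to be made and broken can be read from the labels of `CC[C:1](=[O:2])/[C:9](COC)=[C:7](/C)[O:8][SiH3:3]>>CC/[C:1]([O:2][SiH3:3])=[C:9](\COC)[C:7](C)=[O:8]`: O2-Si3 forms and O8-Si3 breaks. As drawn, from left to right, this step is a 1,5-shift of a silyl group between the two oxygens of a silyl enol ether of a 1,3-dicarbonyl compound.

The two structures are isomers, and neither contains a ring. In the reactant, an open chain of five atoms, O2, C1, C9, C7 and O8, links the two oxygens. O2 is a carbonyl oxygen, doubly bonded to C1, and has no other neighbour. C1 is a ketone carbon: besides O2 it carries an ethyl group and is singly bonded to C9. C9, in the middle of the chain, carries a methoxymethyl group and is doubly bonded to C7. The oxygen of that methoxymethyl group bears a methyl group and has no label, and it stands apart from the listed bond changes. C7 carries a methyl group and is singly bonded to O8. O8 is singly bonded to Si3, and Si3 bears three hydrogens besides O8. The two ends of the chain differ as drawn, with the ethyl group at C1 and the methyl group at C7.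

Around the chain, four further bonds change in the same step. C1-C9 rises to a double bond, and C7-O8 rises to a double bond. O2-C1 drops to a single bond, and C9-C7 drops to a single bond. The ethyl, methyl and methoxymethyl groups remain on their carbons, and Si3 keeps its three hydrogens. What is new in the product `CC/[C:1]([O:2][SiH3:3])=[C:9](\COC)[C:7](C)=[O:8]` is a silyl enol ether on the side of the ethyl group, with O2 now bonded to Si3, and a methyl ketone at C7.

Both barriers count from the reactant at its lowest located minimum, at B3LYP-D3(BJ)/def2-SVP, with geometries and harmonic frequencies of that level, as an ideal gas at 298.15 K and 1 atm; in this class one molecule passes through the saddle point. From electronic to Gibbs free energy a barrier adds three changes: zero-point energy, thermal enthalpy, and entropy times minus the temperature. 3.2 kcal/mol in electronic energy, 4.0 kcal/mol in free energy: a correction of +0.8 kcal/mol. By itself the entropy term is +1.3 kcal/mol: on one molecule's way to the saddle point, translation and nearly all rotation stay as they were. Four in five of 106 counted reactions of the class show a correction from +0.4 kcal/mol to +2.2 kcal/mol, median +1.2 kcal/mol; here it lies inside that range. What to try on a further reaction of the class: add 1.2 kcal/mol, allow a margin of 1.0 kcal/mol; at least four cases in five stayed inside that. For this reaction the sum is 4.4 kcal/mol, the computed barrier 4.0 kcal/mol: a gap of 0.4 kcal/mol, inside the margin.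

How often such an estimate holds was counted on some computed cases of the class; for further cases it may hold less often.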